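The propyl member: `CCC[C:5]1=[C:9](C(F)(F)F)[C@H:7]2CC[C@@H:2]1[C:8]2=[O:1]>>CCC[C:5]1=[CH:2]CC[CH:7]=[C:9]1C(F)(F)F.[C-:8]#[O+:1]`.

The methoxycarbonyl member: `COC(=O)[C:5]1=[C:9](C(F)(F)F)[C@@H:7]2CC[C@H:2]1[C:8]2=[O:1]>>COC(=O)[C:5]1=[CH:2]CC[CH:7]=[C:9]1C(F)(F)F.[C-:8]#[O+:1]`.

Read from left to right, both reactions drawn here are of one class: each is a cheletropic loss of carbon monoxide from a cyclic ketone to a diene.

One swap separates the two drawings: the propyl member has a propyl group on C5, and the methoxycarbonyl member has a methoxycarbonyl group, a methyl ester, on that same atom. Both carry a trifluoromethyl group on C9.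

Each reactant is a bicyclic ketone: a six-membered carbon ring spanned by a one-carbon carbonyl bridge. Connections, for my own reference: C5 is double-bonded to C9, C9 is bonded to C7, and C5 is bonded to C2. C7 and C2 are the bridgehead carbons, joined to each other through two methylene groups on one side. The carbonyl carbon C8, bearing O1, is the bridge between them.

The same bonds change in both reactions. Two bonds break, C7-C8 and C2-C8, and none forms. C9-C5 drops to a single bond, while C7-C9 and C5-C2 each rise to a double bond and C8-O1 rises to a triple bond.

The changed group is not on a carbon with a breaking bond. C5 keeps all three of its neighbours, and it is next to C2, one of the two carbons that part from C8.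

The products are carbon monoxide, made up of C8 and O1, and a cyclic diene that still has the changed group on C5 and the trifluoromethyl group on C9.

Either member's barrier starts from the reactant at its lowest located minimum; electronic energy and the gas phase apply to every barrier here; one set of geometries, from B3LYP-D3(BJ)/def2-SVP, serves both levels; no lower barrier is named where the two lie within 1.0 kcal/mol.

The propyl member's barrier stands at 35.7 kcal/mol and the methoxycarbonyl member's at 32.2 kcal/mol at B3LYP-D3(BJ)/def2-SVP: the two lie 3.5 kcal/mol apart, and the methoxycarbonyl member has the lower barrier.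

At ωB97M-V/def2-TZVP the barrier is 38.6 kcal/mol for the propyl member and 34.9 kcal/mol for the methoxycarbonyl member; between the two lies a gap of 3.7 kcal/mol, the methoxycarbonyl member being the lower.

From B3LYP-D3(BJ)/def2-SVP to ωB97M-V/def2-TZVP the propyl member's barrier moves by +2.9 kcal/mol and the methoxycarbonyl member's by +2.7 kcal/mol; taken as the methoxycarbonyl member's barrier less the propyl member's, the gap is -3.5 kcal/mol at B3LYP-D3(BJ)/def2-SVP and -3.7 kcal/mol at ωB97M-V/def2-TZVP, a move of 0.2 kcal/mol.

For the 320 pairs counted in this class, which 264 reactions make up, barriers move by 2.5 kcal/mol in the median, gaps by 0.4 kcal/mol, each taken without its sign; in eight of ten pairs the gap moves by 0.8 kcal/mol at most; where the gap is called at B3LYP-D3(BJ)/def2-SVP, in 131 pairs, the order holds at ωB97M-V/def2-TZVP in 107, turns in none and is too close to call in 24; this pair is among those counted.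

Where a further pair of the class comes in, the gap at ωB97M-V/def2-TZVP is estimated as the gap at B3LYP-D3(BJ)/def2-SVP, plus or minus 0.8 kcal/mol in eight cases of ten; against a gap's 0.4 kcal/mol, a barrier's own median move is 2.5 kcal/mol: twice as much or more; none of these numbers says how accurate either level is.

This pair's gap moves by 0.2 kcal/mol, within the allowance of 0.8 kcal/mol; the methoxycarbonyl member has the lower barrier at B3LYP-D3(BJ)/def2-SVP and at ωB97M-V/def2-TZVP alike: the order holds.

How often such an estimate holds was counted on some computed cases of the class; for further cases it may hold less often.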